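Which bonds have to be made and which broken in `C/[N+:7]([CH2-:6])=[CH:3]/C#N.C[Si](C)(C)[C:4]#[CH:5]>>C[Si](C)(C)[C:4]1=[CH:5][C@@H:3](C#N)[N:7](C)[CH2:6]1`? Two bonds form, C3-C5 and C6-C4, and each new bond joins a carbon of one molecule to a carbon of the other. No bond between two atoms breaks. C5-C4 is drawn as a triple bond on the left of the arrow and as a double bond on the right, and C3-N7 as a double bond on the left and as a single bond on the right.

The step drawn here, read from left to right, is a 1,3-dipolar cycloaddition of an azomethine ylide to an alkyne.

What is each molecule? The azomethine ylide `[CH2-:6]/[N+:7](C)=[CH:3]\C#N` is a chain of three atoms: C6, N7 and C3. C6 is a methylene end with a formal negative charge, and N7 has a formal positive charge and a double bond to C3. The alkyne `[CH:5]#[C:4][Si](C)(C)C` brings C4 and C5, joined by the triple bond.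

What does each reacting atom bear? C3 bears one hydrogen and a cyano group. C6 bears two hydrogens. N7, in the middle of the chain, bears a methyl group. C4 bears a trimethylsilyl group, and C5 bears one hydrogen. Each molecule thus has two ends that are drawn with different groups.

Which end goes to which? The carbon with the cyano group, C3, is joined to C5, the alkyne carbon with the hydrogen. The methylene end, C6, is joined to C4, the alkyne carbon with the trimethylsilyl group.

What stands on the right of the arrow? The product `C[N:7]1[CH2:6][C:4]([Si](C)(C)C)=[CH:5][C@H:3]1C#N` is a neutral molecule with a ring of five atoms, which runs N7, C3, C5, C4, C6 and back to N7. Three of these atoms come from the ylide and two from the alkyne. The ring has one double bond, between C4 and C5, and neither formal charge of the ylide is drawn any more. The trimethylsilyl group stays on C4, next to C6 and C5. The cyano group stays on C3, next to N7 and C5, and C3 is drawn as a stereocentre. The methyl group stays on N7, between C3 and C6.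

How far a bond has come means the share that it has made of its change in Wiberg bond order between the path's two ends; energies are electronic, at B3LYP-D3(BJ)/def2-SVP, in the gas phase, counted from the complex of the two partners. The step has a barrier of 5.8 kcal/mol and a reaction energy of -59.6 kcal/mol. The saddle point has C3-C5 at 2.40 Å (bond order 0.24) and C6-C4 at 2.41 Å (bond order 0.25). The 123 steps of its class, computed alike, have a median of 21% for how far the two forming bonds have come at the saddle point, and eight of ten lie between 15% and 23%; here it is 24% on the mean: this step lies at the upper edge of that span. Of these steps the half with a reaction energy of -67.2 kcal/mol or under has its saddle points at a median of 19%, the other half at 22%: in this class the bonds have come less far at the saddle points of the more downhill steps; this step is of the less downhill half. Its class beside two others computed alike, in the order of their median reaction energies; each gives that median and the median of how far the bonds have come at the saddle points: this step's class, 123 steps: -67.2 kcal/mol, 21%; a transfer of two hydrogens from an amine borane to a carbonyl group, 97 steps: -15.3 kcal/mol, 38%; a 1,3-dipolar cycloaddition of nitrous oxide to an alkene, 71 steps: +0.9 kcal/mol, 42%. At the more reliable ωB97M-V/def2-TZVP the median reaction energy for the 1,3-dipolar cycloaddition of nitrous oxide to an alkene would be about -5 kcal/mol in place of +0.9 kcal/mol, so over half of the steps counted for it are downhill, not uphill.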